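In the reaction as drawn, `N(c1[cH:9][cH:5]c(/C=C/c2c(cccc2F)Cl)cn1)(C)C.[CH3:6]>>C1(N(C)C)[C@H:9]([CH3:6])[CH:5]C(/C=C/c2c(Cl)cccc2F)=CN=1`, the reacting ring carbon C9 bears one hydrogen and stands between C5 and the ring carbon that carries the dimethylamino group, while the styryl chain, with its fluorine and chlorine on the far phenyl ring, sits on the ring carbon next to C5. The step is an addition of a small carbon radical to a carbon of a six-membered aromatic ring. The new bond is C9-C6, and C9-C5 becomes single. In the drawn product, C9 carries the methyl group and one hydrogen, and the unpaired electron is placed on C5.

The forecaster reasoned that the styryl group would sit on a node of the ring radical and offer almost no direct stabilization. It expected a barrier resembling that of methyl addition to benzene or pyridine. The forecaster thought the dimethylamino group should make the ring slightly less attractive to the methyl radical, while its lone pair should help stabilize spin density on the adjacent ring carbon. The forecaster judged the addition to be only moderately exothermic, so the transition state should be early, with the forming bond long.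

The optimised transition state has C9-C6 at 2.21 Å at the saddle point. The forecast of 2.28 Å for C9-C6 ended up 0.07 Å too long. The product structure has a C9-C6 length of 1.55 Å in the path's last minimum. For the ring bond the calculation finds C9-C5 measuring 1.37 Å at the path's reactant end, C9-C5 measuring 1.40 Å in the transition state and C9-C5 measuring 1.50 Å at the path's end.

The height of the step is the remaining question. Barriers start from the separate molecules, in gas-phase electronic energy. Behind structures and energies stands a neural network potential named OrbMol v2. The computed profile shows a barrier that comes to 7.0 kcal/mol. The blind forecast of 9.5 kcal/mol for the barrier lay 2.5 kcal/mol too high. On the product side stands a reaction energy of -19.5 kcal/mol between the separate, relaxed molecules of both sides. A single initial conformer underlies the barrier. The potential aims to copy ωB97M-V in def2-TZVPD. To match DFT on similar steps, the energy of the separated reactants was raised by four tenths of a kcal/mol.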